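How close can someone get to the barrier and the transition state of this step from the structures alone?

Start with what the forecaster could see, and what it could not. It saw the structures, the bonds that change, the level, the medium and the question asked. It saw no number of the calculation. The step it looked at is this one: `FC(F)/[CH:8]=[CH:4]/[CH:5]=[CH:1]/CCCC[CH:3]=[CH2:9]>>FC(F)[C@@H:8]1[CH2:9][C@H:3]2CCCC[C@@H:1]2[CH:5]=[CH:4]1`.

As drawn, from left to right, this step is an intramolecular Diels-Alder reaction.

Now read the drawing patiently. The open chain has double bonds between C8 and C4 and between C5 and C1, and a third double bond between C3 and C9 at its far end. The difluoromethyl group stands on C8. Four methylene carbons link C1 to C3. C1-C3 and C8-C9 are the two new bonds. C5-C4 rises to a double bond, while C1-C5, C4-C8 and C3-C9 each drop to a single bond. The product holds two fused six-membered rings.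

From there the forecaster reasoned toward a barrier. It thought that neither the plain terminal alkene nor the difluoromethyl group would help the reaction much. It reasoned that the tether would remove most of the cost of bringing the partners together. It also expected a penalty for freezing the rotors of the chain. The forecaster concluded its barrier from these points.

For the lengths, the forecaster reasoned that the chain would hold C1 close to C3 and that the diene terminus C1 would be the richer in electrons. It expected C1-C3 to be the shorter bond at the saddle point and C8-C9 the longer one. The forecaster expected a central transition state, midway between reactant and product.

Now for what the calculation gives. For the energies, unless something else is named, an energy here is a free energy (low modes after Grimme, 1 atm) at PBE0-D3(BJ)/def2-TZVP on geometries from B3LYP-D3(BJ)/def2-SVP in the gas phase, and a barrier is counted from the minimum at the reactant end of the path.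

How high is the barrier? With the saddle point and the minima on both sides kept as optimised at B3LYP-D3(BJ)/def2-SVP, the barrier in free energy (low modes after Grimme, 1 atm) above the minimum at the reactant end of the path in the gas phase comes to 17.7 kcal/mol at B3LYP-D3(BJ)/def2-SVP, 22.2 kcal/mol at B3LYP/6-31G(d), 22.9 kcal/mol at ωB97M-V/def2-TZVP, 21.5 kcal/mol at ωB97X-D/def2-SVP and 17.6 kcal/mol at PBE0-D3(BJ)/def2-TZVP.

The blind forecast of 31.0 kcal/mol for the barrier in free energy (low modes after Grimme, 1 atm) above the minimum at the reactant end of the path at PBE0-D3(BJ)/def2-TZVP//B3LYP-D3(BJ)/def2-SVP in the gas phase was 13.4 kcal/mol too high.

The step also carries a -44.6 kcal/mol reaction energy in free energy (low modes after Grimme, 1 atm) between the minima at the two ends of the path at PBE0-D3(BJ)/def2-TZVP//B3LYP-D3(BJ)/def2-SVP in the gas phase.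

The effect of a medium is the next question. Going from the gas phase to a conductor-like polarizable continuum model of toluene at B3LYP-D3(BJ)/def2-SVP, in electronic energy, moves the barrier, counted from the reactant at its lowest located minimum, by 0.9 kcal/mol, which counts as about the same. Going from the gas phase to the SMD (solvation model based on density) continuum model of acetonitrile at B3LYP-D3(BJ)/def2-SVP, in electronic energy, raises the barrier, counted from the reactant at its lowest located minimum, by 1.5 kcal/mol.

Next come the two forming bonds at the saddle point, where the ring fusion is trans. The optimised structure has a C1-C3 distance of 2.31 Å at the transition state.

The forecast of 2.18 Å for C1-C3 was 0.13 Å too short, which counts as a hit.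

For the other new bond, the same structure has a C8-C9 distance of 2.26 Å.

The forecast of 2.35 Å for C8-C9 was 0.09 Å too long, which counts as a hit.

C1-C3 at the transition state, 2.31 Å, is longer than C8-C9, 2.26 Å.

How far have these bonds come? The charges are IAO charges and the bond orders are of Wiberg's kind, in the IAO basis, at B3LYP-D3(BJ)/def2-SVP. The saddle point has C1-C3 with a bond order of 0.32 at the transition state and C8-C9 with a bond order of 0.34. Along the old diene chain it has C5-C4 with a bond order of 1.37, C1-C5 with a bond order of 1.51 and C4-C8 with a bond order of 1.49, and the old alkene contributes C3-C9 with a bond order of 1.55. At the transition state, C8-C9 and C1-C3 are about equally far along, and the path has a synchronicity of 0.96 at the transition state. The path has a single stage. The two forming bonds have made 33% of their change in bond order on average at the transition state.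

The blind forecast that the transition state would be central does not hold: the transition state is early.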